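Study note, starting from the drawing: `C[C@@:8]1([CH2:5][C:6]#N)C[NH:3]1>>C[C:8](C[NH:3][C:6]#N)=[CH2:5]`. On C8 sit a methyl group and the side-chain methylene C5, and C5 carries the cyano group through its carbon C6; the other neighbours of C8 are a ring methylene carbon and N3, which bears one hydrogen. What changes in this step is this: a carbon-nitrogen bond forms, a carbon-carbon bond breaks, a carbon-nitrogen bond breaks and a carbon-carbon single bond becomes a double bond; the class of this step holds steps that start from one molecule, taken from two public data sets and computed anew, that share one pattern of such changes with it. The class takes in which changing bonds share an atom and leaves out all else in a structure; in size the members go up to 10 non-hydrogen atoms.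

The reactant is an aziridine, a three-membered ring, and C8 is a stereocentre with four different neighbours. Between N3 and C6 the reactant has a path of three bonds, through C8 and C5. Now the changes, by label. N3-C6 forms, joining the ring nitrogen to the cyano carbon. C5-C6 breaks, which takes the cyano group off the side chain. C8-N3 breaks, and that opens the three-membered ring. C8-C5 rises to a double bond. At the saddle point C5, C6, N3 and C8 make up a ring of four atoms. What is new in the product `[CH2:5]=[C:8](C)C[NH:3][C:6]#N` is a terminal alkene and a cyanamide nitrogen: C5 is now a methylene end doubly bonded to C8, C8 bears the methyl group and a methylene link to N3, and N3 bears the cyano group and its one hydrogen.

In this class one molecule passes through the saddle point; its barriers here are measured from the minimum at the reactant end of the path, at B3LYP-D3(BJ)/def2-SVP, on that level's own geometries and harmonic frequencies, the gas ideal at 1 atm, 298.15 K. A free energy of activation holds more than the electronic barrier: the changes in zero-point energy and thermal enthalpy, and the entropy change times minus the temperature. For this step the calculation gives 64.4 kcal/mol in electronic energy and 63.1 kcal/mol in free energy: its correction is -1.3 kcal/mol. -1.9 kcal/mol is the median correction over 387 of the class's steps, and -3.4 kcal/mol to -0.8 kcal/mol holds four in five of them; the step told here lies inside that range. On a further step of the class take 1.9 kcal/mol off the electronic barrier and keep a margin of 1.5 kcal/mol: that held in at least four of five counted steps. Applied here the rule yields 62.5 kcal/mol, the calculation 63.1 kcal/mol; that leaves 0.6 kcal/mol, which is inside the margin.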